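As drawn, `O=C(Nc1cnc2ccccc2c1)c1cccc(Cl)[c:2]1[O-:6].[CH3:8][Cl:3]>>O=C(Nc1cnc2ccccc2c1)c1cccc(Cl)[c:2]1[O:6][CH3:8].[Cl-:3]`, the step has a formal negative charge on O6, which is bonded to the ring carbon C2. The two ring carbons next to C2 carry a chlorine atom and the amide carbonyl group. The amide nitrogen carries a fused pair of six-membered rings, one of which holds a ring nitrogen. In the other reactant, C8 bears three hydrogens and Cl3. Between the two sides, O6-C8 forms and C8-Cl3 breaks. The negative charge stands on O6 in the reactant and on Cl3 in the product, while the chlorine on the ring stays in place.

Read left to right, the step is a substitution of halide by an aryloxide.

How high is the barrier of this step? Does one number describe it, or several? Which kind of energy does a given figure belong to, and from which zero is it counted?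

To answer in figures, gas-phase electronic energy is meant, and barriers count from the separated molecules, where nothing else is named. A neural network potential, OrbMol v2, supplied both geometries and energies.

For this step the calculation finds a barrier that comes to 17.4 kcal/mol above the separated molecules, in electronic energy. That figure is one reading of one saddle point. The saddle point stays the same in everything below; what varies is the kind of energy and then the zero. Only one starting conformer was followed.

How far does the figure move when the vibrations enter? Free energy (298 K, 1 atm, low modes after Grimme) in place of electronic energy raises the barrier, counted from the separated molecules, by 11.8 kcal/mol. Most of that rise is the price of joining two freely moving molecules into one. In the treatment of low modes after Grimme, each vibration's entropy lies between that of a harmonic oscillator and that of a free rotor, the softer the vibration the closer to the rotor, while zero-point energy and enthalpy stay harmonic. With this treatment in place, the step has a barrier that comes to 29.2 kcal/mol above the separated molecules, in free energy.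

So far every figure has shared one zero. Two molecules that react can be counted from apart or from the minimum they form together, and both counts exist for this step. How far apart do those two zeros lie?

Back in electronic energy, the second count comes out as a barrier that comes to 25.2 kcal/mol above the complex of the two partners, in electronic energy. Counted from the complex of the two partners the barrier in electronic energy is 7.8 kcal/mol higher than counted from the separated molecules. The free-energy counterpart is a barrier that comes to 26.8 kcal/mol above the complex of the two partners, in free energy. The potential was trained to reproduce ωB97M-V/def2-TZVPD.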